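Look at the two molecules on the board. You have `O=[C:9]=[C:6](F)F`, where C9 carries the oxygen and its neighbour C6 carries two fluorines, and you have `C[C:7]#[C:3]C(F)F`, where a triple bond joins C7 and C3, with a methyl group on C7 and a difluoromethyl group on C3. What can these two make? Each product as drawn holds a four-membered ring. The two ends of the triple bond carry different groups, so the ring can close in two ways.

On the lighter-group carbon to carbonyl carbon path, `O=[C:9]=[C:6](F)F.C[C:7]#[C:3]C(F)F>>C[C:7]1=[C:3](C(F)F)[C:6](F)(F)[C:9]1=O`, C9-C7 forms and C6-C3 forms. On the heavier-group carbon to carbonyl carbon path, `O=[C:9]=[C:6](F)F.C[C:7]#[C:3]C(F)F>>C[C:7]1=[C:3](C(F)F)[C:9](=O)[C:6]1(F)F`, the pairing is crossed: C9-C3 forms and C6-C7 forms. Read the rings as drawn. In the uncrossed product the carbonyl carbon is bonded to the methyl-bearing carbon, and the carbon with two fluorines is bonded to the carbon with the difluoromethyl group. In the crossed product these neighbours swap. In the same step on either path, C6-C9 drops to a single bond, and C7-C3, drawn triple at the start, stands as a double bond in the ring.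

Three questions are open. Which pairing has the lower barrier? How far has each new bond come at the transition state? And where do the two transition states differ?

A word on terms before you measure anything: by bond order is meant the Wiberg bond order in the IAO basis, by charge the IAO charge, at B3LYP-D3(BJ)/def2-SVP. Now walk each path to its transition state. The optimised structure on the one side has lengths of 2.68 Å for C6-C3 and 1.90 Å for C9-C7 at the transition state of the lighter-group carbon to carbonyl carbon path. On the other side, the calculation has lengths of 2.83 Å for C6-C7 and 1.98 Å for C9-C3 at the transition state of the heavier-group carbon to carbonyl carbon path.

How high are these two transition states? For that you need the convention for energies: what follows is electronic energy at ωB97M-V/def2-TZVP on geometries from B3LYP-D3(BJ)/def2-SVP in the gas phase, with each barrier counted from the complex of the two partners, wherever nothing else is named. Here are the two barriers side by side: from the lighter-group carbon to carbonyl carbon path to the heavier-group carbon to carbonyl carbon path the barrier in electronic energy above the complex of the two partners at ωB97M-V/def2-TZVP//B3LYP-D3(BJ)/def2-SVP in the gas phase goes down by 2.7 kcal/mol, from 13.5 kcal/mol to 10.8 kcal/mol. And the verdict on the pair? The heavier-group carbon to carbonyl carbon path is favoured over the lighter-group carbon to carbonyl carbon path, of the paths computed.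

Back to the geometries. Which new bond has come further on each path? At the transition state of the lighter-group carbon to carbonyl carbon path, C9-C7 is further along than C6-C3. For the crossed pairing, at the transition state of the heavier-group carbon to carbonyl carbon path, C9-C3 is further along than C6-C7. And where do the saddle points stand along their paths? The transition state is early in both paths.

What about the charges? Look at C7 and C3 in turn. The uncrossed pairing shows a charge of 0.04 e on C7 at the transition state of the lighter-group carbon to carbonyl carbon path and a charge of -0.01 e on C3. The crossed pairing shows a charge of 0.10 e on C7 at the transition state of the heavier-group carbon to carbonyl carbon path and a charge of -0.08 e on C3. As for the atoms of the other molecule, the two paths are about the same in the charge on C6 and the charge on C9, all at the transition state.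

Now the products. What do the two rings come to? The reaction energy in electronic energy between the minima at the two ends of the path at ωB97M-V/def2-TZVP//B3LYP-D3(BJ)/def2-SVP in the gas phase on the lighter-group carbon to carbonyl carbon path, -69.7 kcal/mol, and that on the heavier-group carbon to carbonyl carbon path, -70.5 kcal/mol, are about the same.

One reading of the barriers remains. The pairing of C9 with C7 shows a barrier of 10.9 kcal/mol in electronic energy above the complex of the two partners at B3LYP-D3(BJ)/def2-SVP in the gas phase on the lighter-group carbon to carbonyl carbon path. The pairing of C9 with C3 shows a barrier of 8.0 kcal/mol in electronic energy above the complex of the two partners at B3LYP-D3(BJ)/def2-SVP in the gas phase on the heavier-group carbon to carbonyl carbon path.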